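What do the two paths have in common before they part? They start from one pair of molecules: the azide `COC(=O)[N:6]=[N+:3]=[N-:8]` and the alkene `COC(OC)[C:1](C)=[CH2:4]`. The azide carries the ester group on N6, N3 stands in the middle of its chain and N8 at the open end. The alkene has its double bond between C1 and C4. C1 bears a methyl group and the dimethoxymethyl group, and C4 is a methylene end. Each path forms two new bonds, C1-C4 and N3-N6 drop to single bonds, and each drawn product holds a ring of five atoms: N6, N3, N8, C4 and C1.

The fork lies in which end meets which. In `COC(=O)[N:6]=[N+:3]=[N-:8].COC(OC)[C:1](C)=[CH2:4]>>COC(=O)[N:6]1[N:3]=[N:8][CH2:4][C@@:1]1(C)C(OC)OC`, N6-C1 and N8-C4 form, and the substituted carbon meets the substituted nitrogen. In `COC(=O)[N:6]=[N+:3]=[N-:8].COC(OC)[C:1](C)=[CH2:4]>>COC(=O)[N:6]1[N:3]=[N:8][C@@:1](C)(C(OC)OC)[CH2:4]1`, N6-C4 and N8-C1 form, and the substituted carbon meets the terminal nitrogen. The two products, in that order, are `COC(=O)N1N=NC[C@@]1(C)C(OC)OC` and `COC(=O)N1C[C@](C)(C(OC)OC)N=N1`. They are different rings, and a sceptic takes nothing about them on trust.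

Two terms need fixing before the questions: the charges are IAO charges and the bond orders are of Wiberg's kind, in the IAO basis, at B3LYP-D3(BJ)/def2-SVP. What has to be known? How high does each transition state stand above the common zero of the separated molecules? How do the two transition states differ in the balance of their new bonds, and in where the charge sits? And do the products differ as well?

Begin with the two carbon ends, the atoms that tell the paths apart most directly. On the substituted carbon at substituted nitrogen path, the transition state has a charge of 0.07 e on C1 at the transition state of the substituted carbon at substituted nitrogen path and a charge of -0.29 e on C4. The same question goes to the substituted carbon at terminal nitrogen path, where the calculation finds a charge of -0.01 e on C1 at the transition state of the substituted carbon at terminal nitrogen path and a charge of -0.23 e on C4.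

Charges alone give no height, and the height is the next thing to pin down. The level is ωB97M-V/def2-TZVP//B3LYP-D3(BJ)/def2-SVP in the gas phase, the energies are given in electronic energy and a barrier is counted from the separated molecules, unless something else is named. Now the two barriers can stand side by side: going from the substituted carbon at terminal nitrogen path to the substituted carbon at substituted nitrogen path lowers the barrier in electronic energy above the separated molecules at ωB97M-V/def2-TZVP//B3LYP-D3(BJ)/def2-SVP in the gas phase by 1.4 kcal/mol, from 19.6 kcal/mol to 18.2 kcal/mol. On that comparison, the substituted carbon at substituted nitrogen path is favoured over the substituted carbon at terminal nitrogen path, of the paths computed.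

What sets the two transition states apart? Their place along the path comes up for checking at once: the transition state is early in both paths. Then the progress of the forming bonds and the ester-bearing nitrogen: the two paths are about the same in the mean share of their change in bond order that the two forming bonds have made and the charge on N6, all at the transition state. What of the balance between the two new bonds? Here the synchronicity at the transition state of the substituted carbon at terminal nitrogen path, 0.96, is larger than that at the transition state of the substituted carbon at substituted nitrogen path, 0.84. And the terminal nitrogen, the atom that meets a different carbon on each path? In the computed structures, the charge on N8 at the transition state of the substituted carbon at terminal nitrogen path, -0.13 e, is more negative than that at the transition state of the substituted carbon at substituted nitrogen path, -0.10 e.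

The far side of each path still needs a look, at the two relaxed rings. There, the reaction energy in electronic energy between the separate, relaxed molecules of the two sides at ωB97M-V/def2-TZVP//B3LYP-D3(BJ)/def2-SVP in the gas phase on the substituted carbon at terminal nitrogen path, -32.8 kcal/mol, is higher than that on the substituted carbon at substituted nitrogen path, -33.9 kcal/mol. A sceptic also asks how the two barriers look with the method that optimised the structures: the barrier in electronic energy above the separated molecules at B3LYP-D3(BJ)/def2-SVP in the gas phase on the substituted carbon at terminal nitrogen path, 12.4 kcal/mol, is higher than that on the substituted carbon at substituted nitrogen path, 10.4 kcal/mol.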